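For the step `C[C:3]#[N+:7][S-:9].C[C:4](C)=[CH:8]OC(F)(F)F>>C[C:3]1=[N:7][S:9][C@H:8](OC(F)(F)F)[C:4]1(C)C`, how far does the barrier differ from level to level when the structures stay those optimised at one level?

In the left-hand molecule `C[C:3]#[N+:7][S-:9]`, C3 carries a methyl group and a triple bond to N7, and N7 carries S9, with the formal positive charge on N7 and the formal negative charge on S9. In `C[C:4](C)=[CH:8]OC(F)(F)F`, C4 carries two methyl groups, and C8, at the other end of the double bond, carries one hydrogen and the trifluoromethoxy group. The product `C[C:3]1=[N:7][S:9][C@H:8](OC(F)(F)F)[C:4]1(C)C` has a five-membered ring of C3, N7, S9, C8 and C4. C3-C4 and S9-C8 are its new bonds, C3-N7 drops to a double bond and C4-C8 drops to a single bond.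

As drawn, from left to right, this step is a 1,3-dipolar cycloaddition of a nitrile sulfide to an alkene.

The saddle point and the minima on both sides were optimised at B3LYP-D3(BJ)/def2-SVP, and every other level is a single point on those geometries. How high is the barrier at the level of the geometry, what is the reaction energy there, and how far do the other levels lie from that barrier?

The level is B3LYP-D3(BJ)/def2-SVP in the gas phase and the energies are given in electronic energy, unless something else is named; a barrier is counted from the separated molecules. The calculation finds a barrier of 9.9 kcal/mol in electronic energy above the separated molecules at B3LYP-D3(BJ)/def2-SVP in the gas phase. Between the two sides of the step there is a reaction energy of -40.4 kcal/mol in electronic energy between the separate, relaxed molecules of the two sides at B3LYP-D3(BJ)/def2-SVP in the gas phase.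

What happens when the basis set alone is exchanged? The single points then give a barrier of 10.4 kcal/mol in electronic energy above the separated molecules at B3LYP-D3(BJ)/6-31G(d)//B3LYP-D3(BJ)/def2-SVP in the gas phase. The two sides of the step come out with a reaction energy of -41.5 kcal/mol in electronic energy between the separate, relaxed molecules of the two sides at B3LYP-D3(BJ)/6-31G(d)//B3LYP-D3(BJ)/def2-SVP in the gas phase. Going from B3LYP-D3(BJ)/def2-SVP to B3LYP-D3(BJ)/6-31G(d)//B3LYP-D3(BJ)/def2-SVP, in electronic energy in the gas phase, moves the barrier, counted from the separated molecules, by 0.5 kcal/mol, which counts as about the same.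

Keeping this basis set, the step has a barrier of 20.3 kcal/mol in electronic energy above the separated molecules at B3LYP/6-31G(d)//B3LYP-D3(BJ)/def2-SVP in the gas phase. The reaction comes with a reaction energy of -31.0 kcal/mol in electronic energy between the separate, relaxed molecules of the two sides at B3LYP/6-31G(d)//B3LYP-D3(BJ)/def2-SVP in the gas phase. Going from B3LYP-D3(BJ)/def2-SVP to B3LYP/6-31G(d)//B3LYP-D3(BJ)/def2-SVP, in electronic energy in the gas phase, raises the barrier, counted from the separated molecules, by 10.4 kcal/mol.

Two levels remain, and each brings its own functional and its own basis set. Which numbers belong to the first of them? Its single points yield a barrier of 14.5 kcal/mol in electronic energy above the separated molecules at M06-2X/6-311+G(d,p)//B3LYP-D3(BJ)/def2-SVP in the gas phase. The whole step comes with a reaction energy of -44.9 kcal/mol in electronic energy between the separate, relaxed molecules of the two sides at M06-2X/6-311+G(d,p)//B3LYP-D3(BJ)/def2-SVP in the gas phase. Going from B3LYP-D3(BJ)/def2-SVP to M06-2X/6-311+G(d,p)//B3LYP-D3(BJ)/def2-SVP, in electronic energy in the gas phase, raises the barrier, counted from the separated molecules, by 4.6 kcal/mol.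

The remaining single points yield a barrier of 12.0 kcal/mol in electronic energy above the separated molecules at PBE0-D3(BJ)/def2-TZVP//B3LYP-D3(BJ)/def2-SVP in the gas phase. For the whole step they yield a reaction energy of -47.4 kcal/mol in electronic energy between the separate, relaxed molecules of the two sides at PBE0-D3(BJ)/def2-TZVP//B3LYP-D3(BJ)/def2-SVP in the gas phase. Going from B3LYP-D3(BJ)/def2-SVP to PBE0-D3(BJ)/def2-TZVP//B3LYP-D3(BJ)/def2-SVP, in electronic energy in the gas phase, raises the barrier, counted from the separated molecules, by 2.1 kcal/mol.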